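`C[C:8]#[N+:5][O-:1].C1C[C:7](=[O:4])C1>>C[C:8]1=[N:5][O:1][C:7]2(CCC2)[O:4]1`

`Cl[C:8]#[N+:5][O-:1].C1C[C:7](=[O:4])C1>>Cl[C:8]1=[N:5][O:1][C:7]2(CCC2)[O:4]1`

Read from left to right, both reactions drawn here are of one class: each is a 1,3-dipolar cycloaddition of a nitrile oxide to a carbonyl group.

The single change sits on C8: the methyl member has a methyl group there, the chloro member a chloro group. Everything else in the drawings is the same. Each dipole is a nitrile oxide: C8 is triple-bonded to N5, N5 carries the formal positive charge, and O1 on N5 carries the formal negative one. The partner in both members is cyclobutanone, a four-membered carbon ring with C7 as the carbonyl carbon and O4 as the carbonyl oxygen. Two bonds form, C8-O4 and O1-C7, so the changed group stands directly on an atom that gains a bond. C8-N5 drops to a double bond, and O4-C7 drops to a single bond. Each product is a spiro compound: a five-membered ring of C8, N5, O1, C7 and O4 shares C7 with the cyclobutane ring.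

The energies at both levels rest on the geometries optimised at B3LYP-D3(BJ)/def2-SVP; the two barriers have one kind of zero: the separated molecules; electronic energy and the gas phase hold for every barrier here; which barrier is the lower is said only for gaps over 1.0 kcal/mol.

At M06-2X/def2-TZVP the calculation gives 15.4 kcal/mol for the methyl member and 14.0 kcal/mol for the chloro member; the gap is 1.4 kcal/mol, and the lower barrier is the chloro member's.

For the methyl member the barrier at ωB97M-V/def2-TZVP is 12.1 kcal/mol, for the chloro member it is 10.5 kcal/mol; between the two lies a gap of 1.6 kcal/mol, the chloro member being the lower.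

Going from M06-2X/def2-TZVP to ωB97M-V/def2-TZVP, the barrier of the methyl member moves by -3.3 kcal/mol, that of the chloro member by -3.5 kcal/mol; taken as the chloro member's barrier less the methyl member's, the gap is -1.4 kcal/mol at M06-2X/def2-TZVP and -1.6 kcal/mol at ωB97M-V/def2-TZVP, a move of 0.2 kcal/mol.

Over 41 counted pairs, made of 41 reactions of this class, 3.0 kcal/mol is the median size of a barrier's move and 0.7 kcal/mol that of a gap's; eight of ten gaps move by 0.8 kcal/mol or less; the order that is called at M06-2X/def2-TZVP, in 33 pairs, stands at ωB97M-V/def2-TZVP in 33, is turned round in none and is too close to call in none; this pair is one of those counted.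

Turning to a further pair of the class, the gap at ωB97M-V/def2-TZVP is estimated as the gap at M06-2X/def2-TZVP, plus or minus 0.8 kcal/mol in eight cases of ten; a barrier by itself moves by 3.0 kcal/mol in the median, at least twice as far as a gap (0.7 kcal/mol); these numbers are on the change of level alone, not on how true either level is.

For this pair the gap's move is 0.2 kcal/mol: within the 0.8 kcal/mol of eight in ten; and the order stands: the lower barrier is the chloro member's at M06-2X/def2-TZVP and at ωB97M-V/def2-TZVP.

How often such an estimate holds was counted on some computed cases of the class; for further cases it may hold less often.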